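The bonds to be made in `O=Cc1ccc([C:1]#[N+:3][S-:5])cc1.Br[C:4]#[CH:8]>>O=Cc1ccc(-[c:1]2[n:3][s:5][cH:8][c:4]2Br)cc1` are C1-C4 and S5-C8, and every bond of the reactants keeps its two atoms. As drawn, from left to right, this step is a 1,3-dipolar cycloaddition of a nitrile sulfide to an alkyne. One reactant is an aryl nitrile sulfide: C1 is joined to a benzene ring by a single bond and to N3 by a triple bond, and N3 is bonded to the terminal sulfur S5. N3 carries the positive formal charge and S5 the negative one. The benzene ring bears a formyl group para to C1. The other reactant is bromoacetylene, whose triple bond joins C4, the carbon that bears the bromine, to C8, the carbon that bears the hydrogen. The product holds a five-membered ring of three carbons, one nitrogen and one sulfur, and it carries no formal charges. In that product the bromine on C4 stands next to the aryl-bearing C1, and C8 with its hydrogen stands next to S5. C1-N3 and C4-C8, each drawn triple in its reactant, are ring bonds in the product. The structures are the gas-phase ones throughout, and a solvent model is laid on them in single-point calculations; every barrier here is an electronic energy at B3LYP-D3(BJ)/def2-SVP; barriers are heights above the separated molecules. This step has a barrier of 7.8 kcal/mol in the gas phase and one of 8.9 kcal/mol in a conductor-like polarizable continuum model of toluene; the shift with the change of medium is +1.1 kcal/mol. Taking the 413 counted steps of the class together, the shift of the barrier has +1.3 kcal/mol as its median and +1.0 kcal/mol to +2.0 kcal/mol as the span of eight in ten; this step is one of the counted; it lies within that span. When a further step of the class is taken up, its barrier in the gas phase plus 1.3 kcal/mol stands for the one in the conductor-like model of toluene; the margin on that is 0.7 kcal/mol, the farthest that the span runs from its median; the margin speaks of the shift alone and leaves open whether the continuum model is right; more than half of the median shift is margin here (0.7 kcal/mol of 1.3 kcal/mol): the direction carries to a further step, the size much less so. Carried out on this step, the rule gives 7.8 kcal/mol plus 1.3 kcal/mol, that is 9.1 kcal/mol, while the conductor-like model of toluene gives 8.9 kcal/mol; the two lie 0.2 kcal/mol apart, inside the margin; with nothing added the gap would be 1.1 kcal/mol.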